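The forecaster reasoned from this drawing alone: `C/[CH:1]=[CH:3]/[CH:2]=[CH2:4].CN(C)C(=O)C[CH:9]=[O:5]>>CN(C)C(=O)C[C@@H:9]1[CH2:4][CH:2]=[CH:3][C@H:1](C)[O:5]1`. The step drawn here, read from left to right, is a hetero-Diels-Alder reaction of a diene with a heterodienophile. Partner A is `[CH2:4]=[CH:2]/[CH:3]=[CH:1]/C`, which bears C1, C2, C3 and C4, and partner B is `CN(C)C(=O)C[CH:9]=[O:5]`, which bears O5 and C9.

Reading the drawing for my own later use: C1 carries the methyl group and C4 is the bare methylene end of the diene, while C9 and O5 are the carbon and oxygen of the aldehyde. The dimethylamide group hangs on a methylene next to C9. C4-C9 forms and C1-O5 forms, which closes a ring of six atoms in the product: O5, C9, C4, C2, C3 and C1. C9-O5 drops to a single bond, as do C4-C2 and C3-C1, and C2-C3 rises to a double bond. The methyl group on C1 and the amide side chain on C9 stay as drawn. So the questions for these notes are how high the barrier is, how long each new bond is at the saddle point and what the transition state looks like.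

The forecaster judged the aldehyde to be an ordinary aliphatic one. It reasoned that the dimethylamide group could pull on the carbonyl only weakly by induction, because of the intervening methylene. The diene would be an ordinary monoalkylated one, so the orbitals should match poorly. The forecaster expected the gas phase to push the barrier up as well, with no polar medium to steady any charge separation. The forecaster argued that C9 would be the electrophilic end of the carbonyl and that C4 would be the most nucleophilic and most open diene terminus. The C4-C9 bond should therefore be the more advanced of the two. C1-O5 was expected to stay the longer one, since carbon-oxygen bonding should develop later and the methyl group on C1 should resist the approach. It pictured both forming bonds still stretched at the saddle point, with the diene already losing its conjugation. It concluded that the transition state would be central.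

On to the calculation. The path has a single stage. The saddle point has a single imaginary frequency of 549i cm-1, and the reacting atoms form a ring of six atoms in the endo shape.

The new carbon-carbon bond settles at C4-C9 at 1.54 Å at the product end of the path; the calculated saddle point has C4-C9 at 1.99 Å at the transition state. The forecast of 2.04 Å for C4-C9 turned out 0.05 Å too long, which counts as a hit. For the carbon-oxygen bond, the pair is C1-O5 at 1.43 Å at the product end of the path and C1-O5 at 2.10 Å at the transition state. The forecast of 2.28 Å for C1-O5 turned out 0.18 Å too long.

Next, how far the bonds have come. The bond orders are of Wiberg's kind, in the IAO basis and the charges are IAO charges, at B3LYP-D3(BJ)/def2-SVP. In the ring being made, the forming bonds stand at C4-C9 with a bond order of 0.50 at the transition state and C1-O5 with a bond order of 0.31. Partner A shows C2-C3 with a bond order of 1.43, C4-C2 with a bond order of 1.39 and C3-C1 with a bond order of 1.45. Partner B has C9-O5 with a bond order of 1.42. C4-C9 has covered 50% of the way to its product bond order, and C1-O5 has covered 32% of the way to its product bond order. The two forming bonds have made 41% of their change in bond order on average. The blind forecast that the transition state would be central holds: the transition state is central. At the transition state, C4-C9 is further along than C1-O5. C4-C9 makes up 76% of the stretching of the two forming bonds in the imaginary mode, and C1-O5 makes up 24% of the stretching of the two forming bonds in the imaginary mode.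

Then the energy. Unless something else is named, barriers are counted from the separated molecules and given in electronic energy, in the gas phase, at ωB97M-V/def2-TZVP//B3LYP-D3(BJ)/def2-SVP. For the split into distortion and interaction, the 25.5 kcal/mol of electronic energy to distort partner A, the 14.8 kcal/mol of electronic energy to distort partner B and the electronic interaction energy of -23.9 kcal/mol between them add up to the barrier of 16.4 kcal/mol in electronic energy above the separated molecules at B3LYP-D3(BJ)/def2-SVP in the gas phase. Across the whole step the calculation has a reaction energy of -29.8 kcal/mol in electronic energy between the separate, relaxed molecules of the two sides at ωB97M-V/def2-TZVP//B3LYP-D3(BJ)/def2-SVP in the gas phase. For the height of the saddle point, level after level on the same structures (the saddle point and the minima on both sides, from B3LYP-D3(BJ)/def2-SVP), the barrier in electronic energy above the separated molecules in the gas phase reads 16.4 kcal/mol at B3LYP-D3(BJ)/def2-SVP, 24.3 kcal/mol at B3LYP/6-31G(d), 20.4 kcal/mol at B3LYP-D3(BJ)/def2-TZVP, 18.7 kcal/mol at M06-2X/6-31G(d) and 21.5 kcal/mol at ωB97M-V/def2-TZVP. The blind forecast of 27.0 kcal/mol for the barrier in electronic energy above the separated molecules at ωB97M-V/def2-TZVP//B3LYP-D3(BJ)/def2-SVP in the gas phase turned out 5.5 kcal/mol too high.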